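Notes to self, reading the drawing of this one: `CC(=O)c1ccc([C:8]#[C:1][CH2:5][O:2][S:7]C)cc1>>CC(=O)c1ccc([C:8]([S@@:7](C)=[O:2])=[C:1]=[CH2:5])cc1`. On the left, C8 is an alkyne carbon bearing a benzene ring, and that ring carries an acetyl group at the para position. C1, the other alkyne carbon, bears the methylene carbon C5. C5 has two hydrogens and is bonded to O2; O2 is bonded to S7, and S7 carries a methyl group. The step drawn here, read from left to right, is a [2,3]-sigmatropic rearrangement of a propargylic sulfenate to an allenyl sulfoxide.

Reacting atoms in the reactant: an open chain running C8, C1, C5, O2, S7, with sulfur at one end and the aryl-bearing carbon at the other. Both molecules are neutral, and neither is drawn with a formal charge. The aryl ring, its acetyl group, the methyl on S7 and the two hydrogens on C5 take no part in the bond list.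

Now the changes. C8-S7 forms, a new single bond joining the two ends of that chain. C5-O2 breaks, and this is the one bond lost outright. C1-C5, single as drawn, rises to a double bond. C8-C1, triple as drawn, drops to a double bond. O2-S7, single as drawn, rises to a double bond. At the saddle point the reacting atoms form a ring of five atoms.

New in the product: an allene with C1 as its middle carbon and C5 as a methylene end, while C8 bears the aryl ring and the sulfur. S7 now bears the methyl group, C8 and a doubly bonded O2, and it is drawn as a stereocentre of one configuration.

Counted from the reactant at its lowest located minimum: electronic energies, gas phase, geometries from B3LYP-D3(BJ)/def2-SVP throughout. The barrier of this step: 21.2 kcal/mol at B3LYP-D3(BJ)/def2-SVP; 15.8 kcal/mol at B3LYP-D3(BJ)/def2-TZVP; the move, -5.4 kcal/mol. That move has a median of -5.3 kcal/mol in its class (42 steps computed alike) and runs from -6.0 kcal/mol to -4.3 kcal/mol in eight of ten: this step lies inside that span. What to allow for on a next step of this class computed alike: 1.0 kcal/mol around the barrier at B3LYP-D3(BJ)/def2-SVP with the class's median added, as in eight of ten or more of these steps. For this step too the sum came within the allowance: 15.9 kcal/mol, 0.1 kcal/mol from its barrier at B3LYP-D3(BJ)/def2-TZVP; taken as it is, the barrier at B3LYP-D3(BJ)/def2-SVP misses that at B3LYP-D3(BJ)/def2-TZVP by 5.4 kcal/mol; this step is itself among the 42 steps counted.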